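On seeing `c1ccc(S/[CH:1]=[CH:2]/[CH:4]=[CH2:7])cc1.O=[N+]([O-])[C:9]#[C:3]C(F)(F)F>>O=[N+]([O-])[C:9]1=[C:3](C(F)(F)F)[CH2:7][CH:4]=[CH:2][C@H:1]1Sc1ccccc1` the forecaster thought that the two ends of the chain would not bond to the triple bond evenly.

As drawn, from left to right, this step is a Diels-Alder reaction with an alkyne as the dienophile.

Partner A is `[CH2:7]=[CH:4]/[CH:2]=[CH:1]/Sc1ccccc1`, which bears C1, C2, C4 and C7, and partner B is `O=[N+]([O-])[C:9]#[C:3]C(F)(F)F`, which bears C3 and C9.

Start with what the drawing shows. The sulfur, with its phenyl ring, stands on C1 at one end of the chain, and C7 is the methylene end at the other. C2 and C4 are the two inner carbons. On the alkyne, the nitro group stands on C9 and the trifluoromethyl group on C3. The product is a six-membered ring, closed by the new bonds C7-C3 and C1-C9. In the same step C4-C2 rises to a double bond, and C7-C4 and C2-C1 each drop to a single bond. C3-C9 is drawn as a triple bond on the left and as a double bond in the ring on the right. C1 ends up as a ring carbon bearing the sulfur, and C7 ends up as a ring methylene between C3 and C4.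

The forecaster reasoned that the sulfur on C1 would push electron density into the chain and raise its filled frontier orbital. That push should put the largest orbital coefficient on the far end of the chain, C7. The forecaster judged that the nitro and trifluoromethyl groups would pull the empty orbital of the alkyne very low. The nitro group was thought to dominate, which would put the largest coefficient of that orbital on C3. From that pairing the forecaster expected C7-C3 to be the leading bond at the saddle point, only partly formed. C1-C9 should lag, with its two carbons still apart. The forecaster argued that the strong orbital match would ease the electronic part of the barrier. Loss of freedom when two molecules unite should add a steady penalty in free energy. The forecaster reasoned that two new sigma bonds for two lost pi bonds would make the step strongly exergonic. A step of that kind should have an early transition state.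

Now to the calculation, and to the question any chemist planning this coupling asks: how high is the climb from the two separate molecules? The level is ωB97M-V/def2-TZVP//B3LYP-D3(BJ)/def2-SVP in the gas phase, the energies are given in free energy (harmonic, 1 atm) and a barrier is counted from the separated molecules, unless something else is named. With the saddle point and the minima on both sides kept as optimised at B3LYP-D3(BJ)/def2-SVP, the barrier in free energy (harmonic, 1 atm) above the separated molecules in the gas phase comes to 12.3 kcal/mol at B3LYP-D3(BJ)/def2-SVP, 22.3 kcal/mol at B3LYP/6-31G(d), 20.8 kcal/mol at ωB97X-D/6-311+G(d,p), 19.2 kcal/mol at ωB97X-D/def2-SVP and 22.3 kcal/mol at ωB97M-V/def2-TZVP. The blind forecast of 17.0 kcal/mol for the barrier in free energy (harmonic, 1 atm) above the separated molecules at ωB97M-V/def2-TZVP//B3LYP-D3(BJ)/def2-SVP in the gas phase lies 5.3 kcal/mol under the calculated value.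

Over the whole step the calculation arrives at a reaction energy of -65.7 kcal/mol at ωB97M-V/def2-TZVP//B3LYP-D3(BJ)/def2-SVP in the gas phase, in free energy (harmonic, 1 atm), between the separate, relaxed molecules of the two sides.

What does it cost to bring the two molecules into the shape they have at the saddle point? The electronic distortion energy of partner A at B3LYP-D3(BJ)/def2-SVP in the gas phase, 9.5 kcal/mol, and that of partner B, 9.3 kcal/mol, are about the same. Once in that shape the two partners meet with an electronic interaction energy of -21.7 kcal/mol between the two distorted partners at the transition state at B3LYP-D3(BJ)/def2-SVP in the gas phase.

How do the frontier orbitals of the two molecules line up? Partner A has the HOMO of partner A at -5.7 eV at B3LYP-D3(BJ)/def2-SVP and the LUMO of partner A at -1.3 eV at B3LYP-D3(BJ)/def2-SVP. Partner B has the HOMO of partner B at -8.9 eV at B3LYP-D3(BJ)/def2-SVP and the LUMO of partner B at -3.7 eV at B3LYP-D3(BJ)/def2-SVP. The gap from the HOMO of partner B to the LUMO of partner A at B3LYP-D3(BJ)/def2-SVP, 7.7 eV, is larger than the gap from the HOMO of partner A to the LUMO of partner B at B3LYP-D3(BJ)/def2-SVP, 2.0 eV.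

Now the geometry of the saddle point, where a chemist looks for the shape of the step. The optimised structure has C7-C3 measuring 2.21 Å at the transition state. The forecast of 2.08 Å for C7-C3 is 0.13 Å shorter than the calculated value and counts as a hit. Then comes C1-C9 measuring 2.97 Å. The forecast of 2.60 Å for C1-C9 is 0.37 Å shorter than the calculated value. The finished ring has C7-C3 measuring 1.51 Å at the product end of the path and C1-C9 measuring 1.50 Å.

Lengths are one measure, and electrons are the other. The bond orders are of Wiberg's kind, in the IAO basis and the charges are IAO charges, at B3LYP-D3(BJ)/def2-SVP. The saddle point carries a bond order of 0.29 for C7-C3 at the transition state and a bond order of 0.06 for C1-C9. Along the old chain stand a bond order of 1.27 for C4-C2, a bond order of 1.55 for C7-C4 and a bond order of 1.59 for C2-C1. The two alkyne carbons share a bond order of 2.43 for C3-C9. Between the two molecules, partner A has given up 0.29 e of charge at the transition state, and partner B has taken up 0.29 e of charge at the transition state.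

How far along is the saddle point as a whole? C7-C3 has covered 27% of the way to its product bond order at the transition state, and C1-C9 has covered 6% of the way to its product bond order. On average the two forming bonds stand at 17% of their change in bond order, with a synchronicity of 0.35 at the transition state. The path runs in two stages through a single transition state, with no minimum between them. The blind forecast that the transition state would be early holds: this is an early transition state.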